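Which bonds have to be made and broken in `C/[N+:5]([CH2-:1])=[CH:8]\C.C1CC1[C:3]#[CH:4]>>C[N:5]1[CH2:1][C:3](C2CC2)=[CH:4][C@@H:8]1C`?

The step drawn here, read from left to right, is a 1,3-dipolar cycloaddition of an azomethine ylide to an alkyne.

C8-C4 and C1-C3 are the two new bonds, and each joins an end of the ylide to an end of the alkyne. C8-N5 drops to a single bond, and C4-C3, a triple bond on the left, is a double bond on the right; no pair of bonded atoms comes apart outright.

On the left, the ylide is built on a chain of three atoms, C1, N5 and C8. C1 is a methylene end with a formal negative charge. N5 holds a formal positive charge and a methyl group, and it is double-bonded to C8, which carries one hydrogen and a methyl group. In the alkyne, C4 is the terminal carbon with one hydrogen, and C3 bears a cyclopropyl group.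

On the right stands one neutral molecule with a ring of five atoms, running N5, C1, C3, C4, C8. N5 has three single bonds, to C1, C8 and its methyl group, and no formal charge. C1 is a ring methylene between N5 and C3. C8 is drawn as a stereocentre, bonded to N5 and C4.

Reaction energies are differences between the separate, relaxed molecules of the two sides; the comparison is of electronic energies in the gas phase; both levels are run on one set of geometries, from B3LYP-D3(BJ)/def2-SVP.

From M06-2X/def2-TZVP to ωB97M-V/def2-TZVP this step's reaction energy goes from -86.0 kcal/mol to -91.3 kcal/mol, a shift of -5.3 kcal/mol.

For this class (482 counted steps), the median shift is -5.5 kcal/mol and eight of ten fall between -6.7 kcal/mol and -4.3 kcal/mol; among those counted, this step lies inside that span.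

As to a further step of the class, its reaction energy at M06-2X/def2-TZVP less 5.5 kcal/mol stands for the one at ωB97M-V/def2-TZVP, give or take 1.2 kcal/mol, that span's farthest reach from its median; what the margin covers is the shift's spread among the counted steps, not the error of either level.

For this step the rule yields -86.0 kcal/mol less 5.5 kcal/mol, that is -91.5 kcal/mol; the calculation at ωB97M-V/def2-TZVP has -91.3 kcal/mol; the two values lie 0.2 kcal/mol apart, inside the margin.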